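`N#CC[N:8]=[N+:1]=[N-:3].CN(C)C(=O)[C:4]#[CH:6]`

N8-C4 and N3-C6 are the two bonds to be made in `N#CC[N:8]=[N+:1]=[N-:3].CN(C)C(=O)[C:4]#[CH:6]>>CN(C)C(=O)[c:4]1[n:8](CC#N)[n:1][n:3][cH:6]1`. No bond breaks outright. N8-N1, N1-N3 and C4-C6 remain as connections and change in kind: N8-N1 and N1-N3 are double bonds of the azide as drawn, C4-C6 is the triple bond of the alkyne, and each stands as a ring bond in the product.

Which atoms of the azide take part? The azide `N#CC[N:8]=[N+:1]=[N-:3]` has a chain of three nitrogens. N8 carries the methylene with the cyano group, N1 is the central nitrogen with the formal plus charge, and N3 is the terminal nitrogen with the formal minus charge. N8 and N3, the two ends of the chain, each take up one new bond, and N1 remains between them.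

Which atoms of the alkyne take part? In the alkyne `[CH:6]#[C:4]C(=O)N(C)C`, C4 carries the carbonyl of the dimethylamide group, and C6 is the terminal carbon with its hydrogen. Each of these carbons takes up one new bond.

What does the product look like as drawn? The product `CN(C)C(=O)[c:4]1[cH:6][n:3][n:1][n:8]1CC#N` holds a five-membered ring of three nitrogens and two carbons, a triazole. Going round the ring, the atoms run C4, N8, N1, N3, C6 and back to C4. N8 carries the side chain with the cyano group and C4 carries the dimethylamide carbonyl, and these two ring atoms are neighbours. C6 keeps its hydrogen, and N1 and N3 carry no group.

What passes through unchanged? The cyano group, the methylene and the dimethylamide group stand as drawn on both sides of the arrow, and they stay outside the ring.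

How high is the saddle point on the way from the two partners to this ring?

Each number in a solvent rests on single points at the gas-phase geometries, in electronic energy at B3LYP-D3(BJ)/def2-SVP, and is set against the gas phase; the barrier is counted from the complex of the two partners; up to 0.5 kcal/mol counts as about the same. For this step the calculation gives a barrier of 18.6 kcal/mol in the gas phase. With the conductor-like model, acetonitrile raises the barrier by 0.4 kcal/mol; toluene raises it by 0.3 kcal/mol: both count as about the same as in the gas phase. With SMD, acetonitrile lowers the barrier by 0.2 kcal/mol; toluene lowers it by 0.6 kcal/mol: the first counts as about the same as in the gas phase. The two continuum models part most for toluene: SMD gives a barrier 0.9 kcal/mol lower than the conductor-like model.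

Charges are IAO charges. The labelled atoms are, as drawn, N8, N1 and N3 of the azide and C4 and C6 of the alkyne; N8-C4 and N3-C6 form at them, and N8-N1, N1-N3 and C4-C6 become ring bonds. Signs aside, the labelled atoms bear 0.28 e less charge at the transition state than at the reactant end of the path. In every 100 steps computed alike whose labelled atoms bear over 0.10 e less charge, signs aside, at the transition state, acetonitrile in the conductor-like model lowers the barrier in 31, raises it in 33 and leaves it about the same in 36: this step belongs to the 36 with about the same barrier; in SMD acetonitrile leaves this step's barrier about the same.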